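The forecaster thought first of a methyl ketone that splits off ketene in one unimolecular step. The structures, for my own reference: the reactant is `C=C(N)N[C:7](=C)[C:8](=O)[CH3:2]`, the products are `O=[C:8]=[CH2:2]` and `C=C(N)N[CH:7]=C`. Read off the drawings, C7-H2 forms, C2-H2 breaks and C8-C7 breaks. The reacting atoms C2, C8, C7 and H2 make a ring of four atoms at the transition state.

The forecaster reasoned that a four-membered hydrogen shift tied to carbon-carbon cleavage would be tight. It reasoned that the old bond to hydrogen would have to be given up almost wholly before the new one had much strength. It also thought that C8 would have to rehybridise toward the linear cumulene while all this went on. A costly barrier was therefore expected.

The forecaster thought the substituents would help somewhat. It reasoned that the nitrogen on C7 should stabilise the vinyl-like character developing there, and that the carbonyl next to the methyl group should make its hydrogens slightly acidic. In the forecaster's view C7 would not be an eager acceptor of hydrogen. The forecaster judged the fragmentation to cost energy overall, since it pictured a strong carbon-carbon bond being traded for the weak pi system of ketene and one bond to hydrogen. From that the forecaster inferred that the transition state should look like the products. It expected H2 to sit close to C7, with the bond from C2 to H2 much stretched, and it expected the bond between C8 and C7 to be very long.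

Now what the calculation gives, geometry before energy. The saddle point shows lengths of 1.34 Å for C7-H2 and 1.71 Å for C2-H2 and 1.71 Å for C8-C7 at the transition state. A note on definitions for what comes next: the bond orders are of Wiberg's kind, in the IAO basis and the charges are IAO charges, at B3LYP-D3(BJ)/def2-SVP on the data set's geometries. The calculation gives C7-H2 with a bond order of 0.41 at the transition state, C2-H2 with a bond order of 0.25 and C8-C7 with a bond order of 0.65. The remaining ring bond appears as C2-C8 with a bond order of 1.34. On how far each has come: C2-H2 stands at 74% of its change in bond order, and C7-H2 stands at 44% of its change in bond order. For the carbon-carbon cleavage, C8-C7 stands at 32% of its change in bond order. Over the set, on average the three forming and breaking bonds stand at 50% of their change in bond order. The charges in the ring come out as a charge of 0.25 e on H2 and a charge of -0.44 e on C2.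

Energies need a convention: barriers are counted from the reactant as the data set optimised it on its own; unless something else is named they are given in electronic energy, in the gas phase, at B3LYP-D3/TZVP. The saddle point and the energies, at B3LYP-D3/TZVP, come from the RGD1 data set, which assigned the saddle point to this reaction with a trained classifier and reports no path followed from it at a DFT level; ours, on the data set's geometries, are the bond orders and charges, at B3LYP-D3(BJ)/def2-SVP. The calculation gives an 88.4 kcal/mol barrier in electronic energy at B3LYP-D3/TZVP in the gas phase (above the reactant as the data set optimised it on its own). Between the two sides it gives a reaction energy in electronic energy at B3LYP-D3/TZVP in the gas phase (between the molecules of the two sides, each as the data set optimised it on its own) that comes to 28.2 kcal/mol. For the way back, ketene adding to the enamine product, it gives a reverse barrier of 60.2 kcal/mol in electronic energy at B3LYP-D3/TZVP in the gas phase (above the separate products, each as the data set optimised it on its own).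

Verdicts, item by item, so I can calibrate on this one case. On the barrier: the blind forecast of 63.0 kcal/mol for the barrier in electronic energy at B3LYP-D3/TZVP in the gas phase (above the reactant as the data set optimised it on its own) lies 25.4 kcal/mol under the calculated value. On the bond from the methyl carbon to hydrogen: the blind forecast of 1.42 Å for C2-H2 at the transition state is 0.29 Å shorter than the calculated value. On the carbon-carbon bond that breaks: the forecast of 2.05 Å for C8-C7 is 0.34 Å longer than the calculated value. On the look of the saddle point: the blind forecast that the transition state would be late does not hold: the saddle point is central.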